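`C[C@:1]12C[C@H:5]1[C:7](=O)[O:8]2`

The ring of atoms in which the bonds change is C1, C5, C7 and O8, a ring of four atoms at the saddle point of `C[C@:1]12C[C@H:5]1[C:7](=O)[O:8]2>>C[C:1]1=[CH:5]C1.O=[C:7]=[O:8]`. The steps classed with this one are steps that start from one molecule, taken from two public data sets and computed anew; they share one pattern of bonds with it: a carbon-carbon bond breaks, a carbon-oxygen bond breaks, a carbon-carbon single bond becomes a double bond and a carbon-oxygen single bond becomes a double bond. In the steps of one class the same bonds change and the same ones share an atom; the members have at most 9 non-hydrogen atoms. The reactant is one neutral bicyclic molecule: a lactone ring and a three-membered carbocycle share the bond C1-C5. C1 bears a methyl group, the ring methylene, O8 and C5, and it carries no hydrogen. C5 bears one hydrogen, the same methylene, C1 and C7. C7 is the carbonyl carbon of the lactone, with its exocyclic oxygen doubly bonded and O8 singly bonded. O8 is the ring oxygen and bridges C7 and C1. C1 and C5 are the two stereocentres of the molecule as drawn. In this step C5-C7 breaks and C1-O8 breaks, which opens the lactone ring at both of its links to the carbocycle. C7-O8 rises to a double bond, and C7 leaves with its two oxygens as carbon dioxide. C1-C5 rises to a double bond inside the three-membered ring, and the second product is a methylcyclopropene: C1 now bears the methyl group and the methylene, C5 its hydrogen and the methylene, and neither is a stereocentre any more. Both barriers count from the minimum at the reactant end of the path, at B3LYP-D3(BJ)/def2-SVP, with geometries and harmonic frequencies of that level, as an ideal gas at 298.15 K and 1 atm; in this class one molecule passes through the saddle point. To reach a free energy of activation the electronic barrier is corrected for zero-point energy, for thermal enthalpy and, through minus the temperature times its change, for entropy. -4.5 kcal/mol: that is the correction of this step, whose barrier is 44.4 kcal/mol in electronic energy and 39.9 kcal/mol in free energy. A lone molecule gives up neither its translation nor much of its rotation on the way up, so the entropy term stays small: -1.7 kcal/mol. Counted over 90 of the class's steps, the correction has a median of -3.5 kcal/mol; the middle four fifths reach from -4.6 kcal/mol to -2.7 kcal/mol; the step told here lies inside that range. Taking 3.5 kcal/mol off the electronic barrier of each of these steps gave the one in free energy to within 1.1 kcal/mol in at least four cases in five: the margin to keep. Checked on this step itself: 40.9 kcal/mol from the rule, 39.9 kcal/mol from the calculation, a distance of 1.0 kcal/mol, inside the margin.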